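How far does the barrier of this loss of carbon dioxide move between two kinds of calculation, and what do I allow for on a next step of the same class?

Let us start with the groups in the drawing: `C[C@H:4]1[CH:8]=[C:9](F)[CH2:2][O:1][C:3]1=O>>C/[CH:4]=[CH:8]\[C:9](F)=[CH2:2].O=[C:3]=[O:1]`. C4 carries a methyl group and one hydrogen, and it is a stereocentre. Its neighbour C3 is the carbonyl carbon of the ester group. C9 carries a fluorine atom, and C8 beside it carries one hydrogen. C2 is a methylene carbon, bonded to the ester oxygen O1.

As drawn, from left to right, this step is a retro-hetero-Diels-Alder loss of carbon dioxide from a 3,6-dihydro-2-pyranone to a diene.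

The reactant is a six-membered ring, and going round it you meet C4, C8, C9, C2, O1 and C3. Its one carbon-carbon double bond lies between C8 and C9, and the carbonyl oxygen on C3 stands outside the ring.

Now follow the bonds. Two bonds break: C4-C3 breaks, and C2-O1 breaks. Neither of them lies between C3 and O1, so those two atoms leave joined, with the carbonyl oxygen still on C3. O1-C3 rises to a double bond, and this unit is carbon dioxide, `O=C=O`.

The four remaining ring atoms stay behind as an open chain. C4-C8 rises to a double bond, C9-C2 rises to a double bond, and C8-C9 drops to a single bond. That chain is the diene `[CH2:2]=[C:9](F)/[CH:8]=[CH:4]\C`. In it, C4 is a stereocentre no longer and bears the methyl group and one hydrogen, C9 bears the fluorine atom, and C2 is a methylene end. The methyl group and C9 are drawn cis across the new double bond between C4 and C8.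

Geometries from B3LYP-D3(BJ)/def2-SVP; on them electronic energies in the gas phase, barriers from the reactant at its lowest located minimum. This step's barrier reads 54.3 kcal/mol at M06-2X/def2-TZVP and 52.8 kcal/mol at ωB97M-V/def2-TZVP, a move by -1.5 kcal/mol. The 476 steps of its class computed alike show -1.4 kcal/mol in the median for that change, eight of ten between -1.8 kcal/mol and -0.9 kcal/mol: this step lies inside that span. The barrier at M06-2X/def2-TZVP with the class's median added came within 0.5 kcal/mol of the barrier at ωB97M-V/def2-TZVP in eight of ten or more of these steps: allow for as much on a next step of the class. For this step the sum is 52.9 kcal/mol and the barrier at ωB97M-V/def2-TZVP 52.8 kcal/mol: 0.1 kcal/mol apart, within the allowance.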